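What sits on the reacting atoms in `COC(=O)c1cccc([C:3]#[N+:8][S-:1])c1.C[CH:5]=[CH2:7]>>COC(=O)c1cccc([C:3]2=[N:8][S:1][CH2:7][C@@H:5]2C)c1`? C3 carries an aryl ring with a methyl ester group in the meta position, N8 stands between C3 and S1 with a formal plus charge, and S1 ends the chain with a formal minus charge. On the other partner, C5 bears a methyl group and C7 is a bare methylene end.

Which bonds change? C3-C5 and S1-C7 form, and C5-C7 drops to a single bond, while C3-N8 is drawn triple on the left and double on the right. The product holds a five-membered ring. As drawn, from left to right, this step is a 1,3-dipolar cycloaddition of a nitrile sulfide to an alkene.

What can be foreseen from these structures? The forecaster judged the dipole fragile and high in energy. It judged the alkene neither activated nor deactivated. The forecaster reasoned that the ester group would help C3 engage C5. From that pairing one would expect the reactivity of the dipole to keep the barrier down. The forecaster argued that the weak dipole and the alkene's pi bond would be traded for two sigma bonds, so the reaction energy should be strongly negative.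

How high is the climb? The level is ωB97M-V/def2-TZVP//B3LYP-D3(BJ)/def2-SVP in the gas phase and the energies are given in electronic energy, unless something else is named; a barrier is counted from the separated molecules. Over the saddle point the calculation gives a 10.2 kcal/mol barrier in electronic energy above the separated molecules at ωB97M-V/def2-TZVP//B3LYP-D3(BJ)/def2-SVP in the gas phase. The blind forecast of 12.0 kcal/mol for the barrier in electronic energy above the separated molecules at ωB97M-V/def2-TZVP//B3LYP-D3(BJ)/def2-SVP in the gas phase lies 1.8 kcal/mol over the calculated value and counts as a hit.

Does the starting point of the count matter? The minimum at the reactant end of the path is a second zero, and it carries a 15.9 kcal/mol barrier in electronic energy above the complex of the two partners at ωB97M-V/def2-TZVP//B3LYP-D3(BJ)/def2-SVP in the gas phase. How far apart do the two zeros lie? Counted from the complex of the two partners the barrier in electronic energy at B3LYP-D3(BJ)/def2-SVP in the gas phase is 7.7 kcal/mol higher than counted from the separated molecules. One caution: in a basis of this size each partner borrows the other's basis functions once the two are close, which lowers the complex and the transition state by a few kcal/mol against the separated molecules (basis-set superposition).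

What do other levels make of the same structures? Keeping the structures of the saddle point and of the minima on both sides as B3LYP-D3(BJ)/def2-SVP gave them, the barrier in electronic energy above the separated molecules in the gas phase is 5.8 kcal/mol at B3LYP-D3(BJ)/def2-SVP, 8.1 kcal/mol at B3LYP-D3(BJ)/def2-TZVP, 9.6 kcal/mol at M06-2X/6-31G(d), 11.7 kcal/mol at ωB97X-D/def2-TZVP and 10.2 kcal/mol at ωB97M-V/def2-TZVP. Each of them also stands at its own distance from the level of the geometry. First, set against B3LYP-D3(BJ)/def2-SVP, B3LYP-D3(BJ)/def2-TZVP//B3LYP-D3(BJ)/def2-SVP raises the barrier, counted from the separated molecules, by 2.3 kcal/mol, both in electronic energy in the gas phase. Next, set against B3LYP-D3(BJ)/def2-SVP, M06-2X/6-31G(d)//B3LYP-D3(BJ)/def2-SVP raises the barrier, counted from the separated molecules, by 3.9 kcal/mol, both in electronic energy in the gas phase. Finally, set against B3LYP-D3(BJ)/def2-SVP, ωB97X-D/def2-TZVP//B3LYP-D3(BJ)/def2-SVP raises the barrier, counted from the separated molecules, by 5.9 kcal/mol, both in electronic energy in the gas phase.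

Which way does a continuum medium push the barrier? Going from the gas phase to a conductor-like polarizable continuum model of toluene at B3LYP-D3(BJ)/def2-SVP, in electronic energy, raises the barrier, counted from the separated molecules, by 1.2 kcal/mol, and going from the gas phase to the SMD (solvation model based on density) continuum model of toluene at B3LYP-D3(BJ)/def2-SVP, in electronic energy, raises the barrier, counted from the separated molecules, by 2.1 kcal/mol. Two further models complete the answer. Going from the gas phase to a conductor-like polarizable continuum model of acetonitrile at B3LYP-D3(BJ)/def2-SVP, in electronic energy, raises the barrier, counted from the separated molecules, by 2.3 kcal/mol, and going from the gas phase to the SMD (solvation model based on density) continuum model of acetonitrile at B3LYP-D3(BJ)/def2-SVP, in electronic energy, raises the barrier, counted from the separated molecules, by 2.7 kcal/mol.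

Where does the step lead? The path closes with a -47.0 kcal/mol reaction energy in electronic energy between the minima at the two ends of the path at ωB97M-V/def2-TZVP//B3LYP-D3(BJ)/def2-SVP in the gas phase. The same path also carries a -37.1 kcal/mol reaction energy in electronic energy between the minima at the two ends of the path at B3LYP-D3(BJ)/def2-SVP in the gas phase. The two sides show a -53.1 kcal/mol reaction energy in electronic energy between the separate, relaxed molecules of the two sides at ωB97M-V/def2-TZVP//B3LYP-D3(BJ)/def2-SVP in the gas phase. The blind forecast of -46.0 kcal/mol for the reaction energy in electronic energy between the separate, relaxed molecules of the two sides at ωB97M-V/def2-TZVP//B3LYP-D3(BJ)/def2-SVP in the gas phase lies 7.1 kcal/mol over the calculated value.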